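How high is the barrier in this step? Before you answer, look at the drawing. `[Ni:6](<-[P:3](c1ccccc1)(c1ccccc1)c1ccccc1)([Br:4])[CH2:5][CH2:1]c1ccc([C@H](S(=O)(=O)c2cccc[n+]2[O-])C)c(Cl)c1C>>[NiH:6]<-1(<-[CH:1](c2ccc([C@H](S(=O)(=O)c3[n+](cccc3)[O-])C)c(c2C)Cl)=[CH2:5]1)(<-[P:3](c1ccccc1)(c1ccccc1)c1ccccc1)[Br:4]`. The neural network potential OrbMol v2 produced the energies and geometries. What kind of step do you have in front of you? What happens here is the loss of a beta hydrogen from a nickel alkyl to the metal. What sits on the metal? At the start Ni6 holds triphenylphosphine and bromide. The phenyl rings all hang on P3, and Br4 sits directly on Ni6. Ni6 also holds C5, and C5-C1 is the chain that carries the rest of the molecule. On C1 you find H1 and a benzene ring. Walk round that ring from the carbon bonded to C1: first a methyl group, then a chlorine, then a branch. The branch carbon is a stereocentre bearing a methyl group and a sulfonyl group. The sulfonyl group leads on to a pyridine ring, at the ring carbon beside the nitrogen, and that nitrogen bears the oxide. All of this stays the same from one side of the drawing to the other, and your eye can stay on the metal. Which atoms move? As drawn, Ni6-H1 forms, and C1-H1 breaks; C1 joins Ni6 as part of the bound alkene. What does the drawing leave open? The drawing omits it, but at the start H1 and C1 are already held by Ni6, an agostic contact. How do the groups lie around the metal? On Ni6, C5 lies opposite P3 at the start and the former H1 opposite Br4 at the end, and no rearranged form was examined. And the electrons? All three points were computed with paired spins, as a singlet. Keep the frame of the walk in mind as well. This is one step of the cycle, from a complex taken as already formed. Now follow the shape, and take the hydrogen first, the atom on the move. C1-H1 is 1.22 Å at the outset, and at the outset Ni6-C1 measures 2.09 Å. How does H1 stand to the metal along the way? Ni6-H1 is 1.62 Å at the outset, 1.44 Å at the top and 1.44 Å at the finish. The saddle-point length of C1-H1 is left out, as the method fixes it less well. Next comes the chain: what does C5-C1 do? C5-C1 comes to 1.40 Å at the top, against 1.48 Å at the outset and 1.36 Å at the finish. How does Ni6 hold C5? Ni6-C5 is 1.89 Å at the outset and 2.01 Å at the top. What of P3? Ni6-P3 moves from 2.25 Å at the outset to 2.18 Å at the top and to 2.14 Å at the finish. And Br4? At the top Ni6-Br4 measures 2.34 Å; it is 2.29 Å at the outset and 2.36 Å at the finish. With the shape in hand, turn to the energies. OrbMol v2 was fitted to ωB97M-V/def2-TZVPD, and a small network taught at that level on like steps corrected the electronic energies. Now you can return to the opening question. Counting starts at the starting form, with gas-phase electronic energy. This step carries a barrier of 2.8 kcal/mol. A single starting conformer underlies the barrier. Where does the step end up? The end lies at 0.9 kcal/mol against the start, which counts as level. How does the error of the method enter? In one direction, forward or back, the barrier lies near the error of the method. And the motion of H1? Zero-point energy is not part of the electronic energies, while a hydrogen moves in this step.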